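When the dipole `C=[NH+][CH2-]` meets the alkene `CCC=C(C)C`, what separates the exo path from the endo path, and how high is the barrier on each?

Good question, and we can begin with the drawing and leave the energies for a moment. Write the reaction with its reacting atoms labelled: `[CH2:7]=[NH+:9][CH2-:4].CC[CH:3]=[C:5](C)C>>CC[C@@H:3]1[CH2:7][NH:9][CH2:4][C:5]1(C)C`. Look at what sits on those atoms. The dipole has three atoms in its reacting chain. N9 stands in the middle and bears one hydrogen, and the end carbons C7 and C4 bear hydrogens and nothing else. As drawn, N9 carries a formal plus and C4 a formal minus. On the alkene, C3 bears the ethyl group and one hydrogen, while its neighbour C5 bears two methyl groups and no hydrogen.

Now read off which bonds must change. Two bonds form. C7-C3 joins one methylene end of the dipole to the carbon with the ethyl group, and C4-C5 joins the other methylene end to the carbon with the two methyl groups. The double bond C3-C5 drops to a single bond, and C7-N9 drops to a single bond too. The ring that closes holds five atoms: C3, C7, N9, C4 and C5. The formal charges are gone from the drawn product.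

So where is the fork? Both paths make the same two bonds, and they go by different names. The exo path is drawn ending in `CC[C@@H:3]1[CH2:7][NH:9][CH2:4][C:5]1(C)C` and the endo path in `CC[C@H:3]1[CH2:7][NH:9][CH2:4][C:5]1(C)C`, but these two drawings are mirror images, and each path gives both. The fork lies in the shape of the transition state, exo or endo.

What could one say from the drawings alone? A blind forecaster would start from the ethyl group on C3 as the one thing that tells the two paths apart. The forecaster reasoned that the methyl pair on C5 would cancel between the paths. The forecaster pictured the endo ethyl group compressed against the hydrogens on C7 and on the nitrogen. It expected the exo ethyl group to stay free of that contact. The forecaster expected that the exo path would have the lower barrier.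

The level is ωB97M-V/def2-TZVP//B3LYP-D3(BJ)/def2-SVP in the gas phase, the energies are given in electronic energy and a barrier is counted from the separated molecules, unless something else is named. The blind forecast that the exo path would have the lower barrier does not hold: the barrier in electronic energy above the separated molecules at ωB97M-V/def2-TZVP//B3LYP-D3(BJ)/def2-SVP in the gas phase on the endo path, 4.0 kcal/mol, and that on the exo path, 3.3 kcal/mol, are about the same.

Put the two barriers directly side by side, and the barrier in electronic energy above the separated molecules at ωB97M-V/def2-TZVP//B3LYP-D3(BJ)/def2-SVP in the gas phase of the exo path and that of the endo path lie 0.7 kcal/mol apart, which counts as about the same. The exo path and the endo path lie too close to name a winner.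

Next, let us follow the two paths up to their transition states, where the reacting atoms form a ring of five atoms. We need two terms for this: by bond order is meant the Wiberg bond order in the IAO basis, by charge the IAO charge, at B3LYP-D3(BJ)/def2-SVP. Where on the path does the saddle point stand? The transition state is early in both paths. What about the two bonds that form, C7-C3 and C4-C5? Take the endo path: C7-C3 and C4-C5 are about equally far along at the endo transition state. Turning to the other path, at the exo transition state, C4-C5 and C7-C3 are about equally far along.

You might now ask what differs between the two saddle points in the numbers for bonds and atoms. Set the two paths next to each other on those counts: the two paths are about the same in the mean share of their change in bond order that the two forming bonds have made, the charge on C7, the charge on C4, the charge on C3, the charge on C5 and the synchronicity, all at the transition state.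

What about the two products, reached from the same pair of partners? The reaction energy in electronic energy between the separate, relaxed molecules of the two sides at ωB97M-V/def2-TZVP//B3LYP-D3(BJ)/def2-SVP in the gas phase on the endo path, -71.5 kcal/mol, and that on the exo path, -71.5 kcal/mol, are about the same.

Finally, take a second look at the two barriers, this time from the calculation that supplied the geometries: the barrier in electronic energy above the separated molecules at B3LYP-D3(BJ)/def2-SVP in the gas phase on the endo path, 1.6 kcal/mol, and that on the exo path, 1.2 kcal/mol, are about the same.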